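`O=[S@@:4]1[CH2:3][CH:5]=[CH:1][CH2:6][O:8]1>>O=[S:4]=[O:8].[CH2:3]=[CH:5][CH:1]=[CH2:6]`

`COc1ccc([C:5]2=[CH:1][CH2:6][O:8][S@:4](=O)[CH2:3]2)cc1>>COc1ccc([C:5]([CH:1]=[CH2:6])=[CH2:3])cc1.O=[S:4]=[O:8]`

As drawn, from left to right, either reaction is a retro-hetero-Diels-Alder loss of sulfur dioxide from a sultine to a diene.

One group separates the two structures: the hydrogen member bears a hydrogen atom on C5, and the 4-methoxyphenyl member bears a 4-methoxyphenyl group on that atom. Each reactant is a six-membered ring in which S4 is joined to C3 and to O8, and a double bond links C5 and C1. C3 is a methylene carbon between S4 and C5, and C6 is a methylene carbon between C1 and O8. S4 also carries an exocyclic oxygen atom, which it keeps. Two bonds of the ring break, C3-S4 and C6-O8. C3-C5 rises to a double bond, C1-C6 rises to a double bond, and O8-S4 rises to a double bond. C5-C1 drops to a single bond. The varied group stands on C5, an atom that keeps all its neighbours and is next to C3, which loses its bond to S4. The aryl ring of the 4-methoxyphenyl group is joined to C5 through the carbon para to the methoxy group. Both members give sulfur dioxide, which holds S4 and O8. The hydrogen member also gives butadiene, and the 4-methoxyphenyl member gives a diene with the 4-methoxyphenyl group on C5, an inner carbon of the chain C3, C5, C1, C6.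

The barriers are told in electronic energy, in the gas phase; each structure is the one optimised at B3LYP-D3(BJ)/def2-SVP, whatever the level of its energy; a barrier means, for both members, the height above the reactant at its lowest located minimum; a gap is called only where it is larger than 1.0 kcal/mol. At M06-2X/def2-TZVP, the hydrogen member has a barrier of 26.4 kcal/mol and the 4-methoxyphenyl member one of 23.4 kcal/mol; the 4-methoxyphenyl member's is the lower by 3.0 kcal/mol. At ωB97M-V/def2-TZVP the calculation gives 26.0 kcal/mol for the hydrogen member and 22.5 kcal/mol for the 4-methoxyphenyl member; the gap is 3.5 kcal/mol, and the lower barrier is the 4-methoxyphenyl member's. With the change of level the hydrogen member's barrier moves by -0.4 kcal/mol and the 4-methoxyphenyl member's by -0.9 kcal/mol; with its sign, as the 4-methoxyphenyl member's barrier less the hydrogen member's, the gap reads -3.0 kcal/mol and then -3.5 kcal/mol: a move of 0.5 kcal/mol. For the 240 pairs counted in this class, which 221 reactions make up, the median size of a barrier's move is 0.3 kcal/mol, that of a gap's move 0.2 kcal/mol; 0.5 kcal/mol or less holds for eight of ten gaps; counted over the 110 pairs whose gap is called at M06-2X/def2-TZVP: the same order at ωB97M-V/def2-TZVP in 98, the other order in none, too close to call in 12; this pair is among those counted. Turning to a further pair of the class, what the gap is at M06-2X/def2-TZVP serves as the estimate at ωB97M-V/def2-TZVP, and 0.5 kcal/mol is what eight of ten keep within; a barrier by itself moves by 0.3 kcal/mol in the median, more than a gap (0.2 kcal/mol) but less than twice as far; what is counted is how the change of level carries through a pair, not the error of either level. With 0.5 kcal/mol, the move of this pair's gap lies within the 0.5 kcal/mol that eight of ten keep; and the order stands: the lower barrier is the 4-methoxyphenyl member's at M06-2X/def2-TZVP and at ωB97M-V/def2-TZVP.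

How often such an estimate holds was counted on some computed cases of the class; for further cases it may hold less often.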